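The question: how high is the barrier of the step `CC(=O)[C:2](=[CH2:7])/[CH:6]=[CH:1]\[CH3:4]>>CC(=O)/[C:2]([CH3:7])=[CH:6]/[CH:1]=[CH2:4]`, and what does that number mean? The acetyl group sits on C2, which also carries the methylene carbon C7 through a double bond and is joined to C6. C6 is double-bonded to C1, and C1 carries the methyl carbon C4, which holds H4. The drawing shows that H4-C4 breaks and H4-C7 forms. C4-C1 and C6-C2 each rise to a double bond, while C1-C6 and C2-C7 each drop to a single bond. The step drawn here, read from left to right, is a [1,5]-sigmatropic hydrogen shift.

The cis double bond between C1 and C6 should bring C4 close to C7, and no large conformational penalty should be paid. The forecaster reasoned that a carbon-hydrogen bond would be largely broken while the new one would be only partly made. The acetyl group on C2 should accept some electron density, and it should lower the climb slightly relative to an unsubstituted diene. For the reaction energy, the forecaster reasoned that the product would gain a more substituted alkene at C2 and C6. The forecaster argued that the acetyl group would sit on a more substituted double bond and that the cis arrangement around the methyl group would be gone. The new monosubstituted vinyl end at C1 and C4 should count against the product. The forecaster concluded that the product should lie slightly below the reactant.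

Barriers are counted from the reactant at its lowest located minimum; unless something else is named they are given in electronic energy, in the gas phase, at ωB97M-V/def2-TZVP//B3LYP-D3(BJ)/def2-SVP. For this step the calculation finds a barrier in electronic energy above the reactant at its lowest located minimum at ωB97M-V/def2-TZVP//B3LYP-D3(BJ)/def2-SVP in the gas phase that comes to 35.1 kcal/mol. The blind forecast of 37.0 kcal/mol for the barrier in electronic energy above the reactant at its lowest located minimum at ωB97M-V/def2-TZVP//B3LYP-D3(BJ)/def2-SVP in the gas phase came out 1.9 kcal/mol too high, which counts as a hit.

Next comes the kind of energy. Zero-point energy is the vibrational energy that a molecule keeps even in its lowest vibrational state. Counting that term leaves a barrier in electronic energy with zero-point energy above the reactant at its lowest located minimum at ωB97M-V/def2-TZVP//B3LYP-D3(BJ)/def2-SVP in the gas phase that comes to 32.7 kcal/mol. Enthalpy brings a barrier in enthalpy above the reactant at its lowest located minimum at ωB97M-V/def2-TZVP//B3LYP-D3(BJ)/def2-SVP in the gas phase that comes to 31.9 kcal/mol. The harmonic treatment gives a barrier in free energy (harmonic, 1 atm) above the reactant at its lowest located minimum at ωB97M-V/def2-TZVP//B3LYP-D3(BJ)/def2-SVP in the gas phase that comes to 33.9 kcal/mol. Low modes after Grimme give a barrier in free energy (low modes after Grimme, 1 atm) above the reactant at its lowest located minimum at ωB97M-V/def2-TZVP//B3LYP-D3(BJ)/def2-SVP in the gas phase that comes to 33.4 kcal/mol. The standard state comes at the end of this series: the harmonic treatment gives a barrier in free energy (harmonic, 1 M) above the reactant at its lowest located minimum at ωB97M-V/def2-TZVP//B3LYP-D3(BJ)/def2-SVP in the gas phase that comes to 33.9 kcal/mol, and the Grimme treatment gives a barrier in free energy (low modes after Grimme, 1 M) above the reactant at its lowest located minimum at ωB97M-V/def2-TZVP//B3LYP-D3(BJ)/def2-SVP in the gas phase that comes to 33.4 kcal/mol.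

The level of theory is the remaining choice. With the saddle point and the minima on both sides kept as optimised at B3LYP-D3(BJ)/def2-SVP, the barrier in electronic energy above the reactant at its lowest located minimum in the gas phase comes to 30.6 kcal/mol at B3LYP-D3(BJ)/def2-SVP, 34.5 kcal/mol at ωB97X-D/6-311+G(d,p), 34.6 kcal/mol at ωB97X-D/def2-TZVP and 35.1 kcal/mol at ωB97M-V/def2-TZVP. Set against the geometry's own level, in electronic energy in the gas phase, the change from B3LYP-D3(BJ)/def2-SVP to ωB97X-D/6-311+G(d,p)//B3LYP-D3(BJ)/def2-SVP raises the barrier, counted from the reactant at its lowest located minimum, by 3.9 kcal/mol. In electronic energy in the gas phase, the change from B3LYP-D3(BJ)/def2-SVP to ωB97X-D/def2-TZVP//B3LYP-D3(BJ)/def2-SVP raises the barrier, counted from the reactant at its lowest located minimum, by 4.0 kcal/mol.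

The step leads to the product `C=C/C=C(\C)C(C)=O`. The path ends with a reaction energy in electronic energy between the minima at the two ends of the path at ωB97M-V/def2-TZVP//B3LYP-D3(BJ)/def2-SVP in the gas phase that comes to -1.7 kcal/mol. The geometry's level shows a reaction energy in electronic energy between the minima at the two ends of the path at B3LYP-D3(BJ)/def2-SVP in the gas phase that comes to -2.6 kcal/mol. The two sides show a reaction energy in electronic energy between the separate, relaxed molecules of the two sides at ωB97M-V/def2-TZVP//B3LYP-D3(BJ)/def2-SVP in the gas phase that comes to -4.9 kcal/mol. The blind forecast of -3.0 kcal/mol for the reaction energy in electronic energy between the separate, relaxed molecules of the two sides at ωB97M-V/def2-TZVP//B3LYP-D3(BJ)/def2-SVP in the gas phase came out 1.9 kcal/mol too high, which counts as a hit.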